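The question is how high the barrier is for `N#C[C:8]1=[C:10](C#N)[C@@H:9]2[CH2:11][CH2:5][C@H:6]1[CH:4]=[C:3]2c1ccccc1Cl>>N#C[c:8]1[c:10](C#N)[cH:9][c:3](-c2ccccc2Cl)[cH:4][cH:6]1.[CH2:11]=[CH2:5]`, how long C9-C11 and C6-C5 are at the transition state, and where along the path that transition state stands.

The forecaster pictured the two-carbon bridge leaving as ethylene and the remaining ring carbons becoming a benzene ring. In the reactant the ring runs through C8, C10, C9, C3, C4 and C6, with a double bond between C8 and C10 and another between C4 and C3. Cyano groups stand on C8 and C10, the chlorophenyl group stands on C3, and the bridge of C11 and C5 links C9 to C6. C9 and C6 each join the ring to the bridge. The bonds that break are C9-C11 and C6-C5. Ethylene takes away C11 and C5, and the ring that remains bears both cyano groups and the chlorophenyl group.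

As drawn, from left to right, this step is a retro-Diels-Alder loss of an alkene from a bicyclooctadiene to an arene.

The forecaster reasoned that the two cyano groups and the chlorophenyl group would conjugate with the emerging benzene ring. It reasoned that the cyano groups would also lower the barrier by polarizing the cyclic array of electrons. The forecaster expected a barrier well below that of the same skeleton without these groups, but stretching two sigma bonds in concert would still cost energy. The step should release a great deal of energy and gain a benzene ring, so the forecaster expected an early transition state. The forecaster judged the two breaking bonds to be nearly equal, with each scissile carbon next to a cyano-bearing carbon and a vinyl carbon. It reasoned, mistakenly, that the chlorophenyl group on C3 would delocalize slightly more at C9 (the double bond between C4 and C3 carries that effect to C6 instead) and expected C9-C11 to be marginally shorter than C6-C5.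

Turning to the calculation, energies are given in electronic energy at ωB97M-V/def2-TZVP//B3LYP-D3(BJ)/def2-SVP in the gas phase, unless something else is named, and a barrier is counted from the minimum at the reactant end of the path. How high is the barrier? On the geometries optimised at B3LYP-D3(BJ)/def2-SVP, the saddle point's and those of the minima on both sides, the barrier in electronic energy above the minimum at the reactant end of the path in the gas phase comes to 29.7 kcal/mol at B3LYP-D3(BJ)/def2-SVP, 32.8 kcal/mol at M06-2X/def2-TZVP, 36.2 kcal/mol at PBE0-D3(BJ)/def2-SVP, 34.4 kcal/mol at PBE0-D3(BJ)/def2-TZVP and 35.7 kcal/mol at ωB97M-V/def2-TZVP. The blind forecast of 35.0 kcal/mol for the barrier in electronic energy above the minimum at the reactant end of the path at ωB97M-V/def2-TZVP//B3LYP-D3(BJ)/def2-SVP in the gas phase was 0.7 kcal/mol too low, which counts as a hit.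

A look at the medium comes next. Going from the gas phase to the SMD (solvation model based on density) continuum model of acetonitrile at B3LYP-D3(BJ)/def2-SVP, in electronic energy, moves the barrier, counted from the reactant at its lowest located minimum, by 0.2 kcal/mol, which counts as about the same. Going from the gas phase to the SMD (solvation model based on density) continuum model of toluene at B3LYP-D3(BJ)/def2-SVP, in electronic energy, moves the barrier, counted from the reactant at its lowest located minimum, by 0.4 kcal/mol, which counts as about the same.

How long are the breaking bonds? The optimised reactant has C9-C11 measuring 1.57 Å at the reactant end of the path and C6-C5 measuring 1.57 Å. The saddle point has C9-C11 measuring 2.10 Å at the transition state. The forecast of 2.14 Å for C9-C11 was 0.04 Å too long, which counts as a hit. For the other bridge bond, the saddle point has C6-C5 measuring 2.12 Å. The forecast of 2.18 Å for C6-C5 was 0.06 Å too long, which counts as a hit.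

Where the transition state stands comes out of the bond orders. By bond order is meant the Wiberg bond order in the IAO basis, by charge the IAO charge, at B3LYP-D3(BJ)/def2-SVP. The ring shows a C10-C8 bond order of 1.47 at the transition state and a C4-C3 bond order of 1.61. Around C9, the ring bonds show a C9-C10 bond order of 1.17 and a C9-C3 bond order of 1.18. Around C6, the ring bonds show a C8-C6 bond order of 1.17 and a C6-C4 bond order of 1.22. The departing two-carbon unit shows a C5-C11 bond order of 1.43. For the breaking bonds themselves, the bond order of C9-C11 at the transition state, 0.47, and that of C6-C5, 0.46, are about the same. C9-C11 has covered 51% of the way to its product bond order at the transition state, and C6-C5 has covered 52% of the way to its product bond order. The two breaking bonds have made 52% of their change in bond order on average. The blind forecast that the transition state would be early does not hold: this is a central transition state.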